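`FC(F)(F)C[C@@:8]1([Cl:7])[N:9]=[N:6]1`

We start with the two bonds that have to break, C8-N9 and C8-N6, in the step on the board: `FC(F)(F)C[C@@:8]1([Cl:7])[N:9]=[N:6]1>>FC(F)(F)C[C:8][Cl:7].[N:9]#[N:6]`. The step drawn here, read from left to right, is a loss of dinitrogen from a diazirine to a carbene. No new bond is drawn on the right-hand side. Let us read the left side slowly. The reactant `FC(F)(F)C[C:8]1([Cl:7])[N:9]=[N:6]1` holds a three-membered ring. Its ring atoms are C8, N9 and N6, and N9 and N6 are joined by a double bond. Neither nitrogen carries anything else: each is bonded to C8 and to the other nitrogen. C8 also bears Cl7 and a methylene group, and that methylene carries the trifluoromethyl group, one carbon removed from C8. So C8 has four neighbours on the left: N9, N6, Cl7 and the methylene carbon.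

Now the right side. In `FC(F)(F)C[C:8][Cl:7]` C8 has two neighbours, Cl7 and the methylene carbon. In `[N:9]#[N:6]` N9 and N6 are joined by a triple bond and have only each other. Both bonds that break start at C8, so that one atom ends with neither N9 nor N6 attached. The trifluoromethyl group and its methylene stand on both sides of the arrow as drawn.

With the structures on the board, we fix our conventions. Unless something else is named, an energy here is an electronic energy at B3LYP-D3(BJ)/def2-SVP in the gas phase, and a barrier is counted from the minimum at the reactant end of the path. Bond orders are Wiberg bond orders in the IAO basis and charges are IAO charges. Along the path the bonds change in one stage.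

We put a finger on C8 and read its distances to N9 and N6. At 25% of the stretch of the path in which the bonds change the electronic energy at B3LYP-D3(BJ)/def2-SVP in the gas phase is 32.2 kcal/mol above the minimum at the reactant end of the path, with C8-N9 at 1.93 Å (bond order 0.65), C8-N6 at 1.65 Å (0.79). Where does the transition state lie? The transition state lies at 36% of the stretch of the path in which the bonds change. And how far have the bond changes come at that saddle point? Judged by how far the bond changes have come at the transition state, 42% on average (under 40% early, over 60% late), the transition state is central; the per cent of the stretch says where it lies on the way, which is another measure. How high is that saddle point? The climb comes out as a barrier in electronic energy above the minimum at the reactant end of the path at B3LYP-D3(BJ)/def2-SVP in the gas phase that comes to 34.8 kcal/mol. Right beside it stands a barrier in electronic energy above the minimum at the reactant end of the path at ωB97M-V/def2-TZVP//B3LYP-D3(BJ)/def2-SVP in the gas phase that comes to 35.5 kcal/mol.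

We go back to C8 and read N9 and N6 once again. At 74% of the stretch of the path in which the bonds change the electronic energy at B3LYP-D3(BJ)/def2-SVP in the gas phase is 24.2 kcal/mol above the minimum at the reactant end of the path, with C8-N9 at 2.54 Å (bond order 0.11), C8-N6 at 2.23 Å (0.16). At 74% of that stretch the path is not yet at its end: the energy there lies 11.3 kcal/mol above the minimum at the product end of the path. The step carries a 12.9 kcal/mol reaction energy in electronic energy between the minima at the two ends of the path at B3LYP-D3(BJ)/def2-SVP in the gas phase.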